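Which end of `C#[N+][N-]c1ccccc1` bonds to the carbon of `C=COC(C)=O` that carries the acetate group?

The question can be framed from the atoms alone. In `c1ccc([N-:7][N+:1]#[CH:6])cc1` the chain runs from C6, a carbon with one hydrogen, through N1 to N7, and N7 carries the phenyl ring. N1 is drawn with a positive formal charge, N7 with a negative one, and C6-N1 is drawn as a triple bond. The partner, `CC(=O)O[CH:3]=[CH2:2]`, has the double bond C2-C3: C3 carries the oxygen of the acetate group and one hydrogen, and C2 is a methylene end. The chain offers two ends, C6 and N7, and the alkene offers two carbons. Two pairings exist.

One pairing is drawn as `c1ccc([N-:7][N+:1]#[CH:6])cc1.CC(=O)O[CH:3]=[CH2:2]>>CC(=O)O[C@H:3]1[N:7](c2ccccc2)[N:1]=[CH:6][CH2:2]1`. Here C6-C2 and N7-C3 form, C2-C3 drops to a single bond, and C6-N1 stands as a double bond in the product `CC(=O)O[C@@H:3]1[CH2:2][CH:6]=[N:1][N:7]1c1ccccc1`. The new ring has five members, C3, N7, N1, C6 and C2, and C3, the carbon with the acetate group, is bonded directly to N7, the nitrogen with the phenyl ring. This is the substituted carbon at nitrogen path.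

The other pairing is `c1ccc([N-:7][N+:1]#[CH:6])cc1.CC(=O)O[CH:3]=[CH2:2]>>CC(=O)O[C@H:3]1[CH:6]=[N:1][N:7](c2ccccc2)[CH2:2]1`. Here C6-C3 and N7-C2 form, C3-C2 drops to a single bond, C6-N1 drops to a double bond, and the product `CC(=O)O[C@H:3]1[CH:6]=[N:1][N:7](c2ccccc2)[CH2:2]1` again has a five-membered ring, with its atoms in another sequence: C3 is bonded to C6 and C2, and the methylene carbon C2 is bonded to N7. This is the substituted carbon at carbon path. C6 thus meets C2 on one path and C3 on the other, and N7 meets C3 on one and C2 on the other. In both products N1 remains bonded to N7. Each path makes two new bonds, and on each the reacting atoms form a ring of five atoms at the transition state.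

Several things stay open. Where bonds are followed below, the bond orders are of Wiberg's kind, in the IAO basis, at B3LYP-D3(BJ)/def2-SVP. How far have the new bonds come at each saddle point? What barrier does each path have? Do the two products differ in energy?

Take each path up to its saddle point. C6-C2 stands at 26% of its change in bond order at the transition state of the substituted carbon at nitrogen path, and N7-C3 stands at 15% of its change in bond order. On the rival path, C6-C3 stands at 28% of its change in bond order at the transition state of the substituted carbon at carbon path, and N7-C2 stands at 21% of its change in bond order.

Energies enter here, and unless something else is named, barriers are counted from the separated molecules and given in electronic energy, in the gas phase, at ωB97M-V/def2-TZVP//B3LYP-D3(BJ)/def2-SVP. What barrier does each path have? Set side by side, going from the substituted carbon at nitrogen path to the substituted carbon at carbon path raises the barrier in electronic energy above the separated molecules at ωB97M-V/def2-TZVP//B3LYP-D3(BJ)/def2-SVP in the gas phase by 3.7 kcal/mol, from 3.3 kcal/mol to 7.0 kcal/mol. The substituted carbon at nitrogen path is favoured over the substituted carbon at carbon path, of the paths computed.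

What separates the two saddle points? Where does each stand on its path? The transition state is early in both paths. How much bond making has been done at each? The mean share of their change in bond order that the two forming bonds have made at the transition state of the substituted carbon at nitrogen path, 21%, and that at the transition state of the substituted carbon at carbon path, 25%, are about the same. How evenly do the two new bonds of each path progress? The synchronicity at the transition state of the substituted carbon at carbon path, 0.87, is larger than that at the transition state of the substituted carbon at nitrogen path, 0.74.

Now the two five-membered rings themselves. The reaction energy in electronic energy between the separate, relaxed molecules of the two sides at ωB97M-V/def2-TZVP//B3LYP-D3(BJ)/def2-SVP in the gas phase on the substituted carbon at carbon path, -68.2 kcal/mol, is higher than that on the substituted carbon at nitrogen path, -73.3 kcal/mol.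

And the electronic energies of the optimised geometries themselves? The barrier in electronic energy above the separated molecules at B3LYP-D3(BJ)/def2-SVP in the gas phase on the substituted carbon at carbon path, 3.7 kcal/mol, is higher than that on the substituted carbon at nitrogen path, -1.4 kcal/mol.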